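`C/[N+:2]([CH2-:8])=[CH:1]\C#N.CO[C:7]#[C:6]C`

Two bonds have to be made: C1-C7 forms and C8-C6 forms. The carbon ends C1 and C8 both sit on N2 in `C/[N+:2]([CH2-:8])=[CH:1]\C#N`, where N2 carries the formal positive charge and C8 the negative one. C7 and C6 are the two triple-bonded carbons of `CO[C:7]#[C:6]C`; C7 bears the methoxy group and C6 a methyl group. With both new bonds in place a five-membered ring is closed, as drawn in `CO[C:7]1=[C:6](C)[CH2:8][N:2](C)[C@@H:1]1C#N`, and C7-C6 drops to a double bond and N2-C1 to a single bond.

How high is the saddle point of this step, and from where is the height counted? A convention comes before any figure: what follows is electronic energy at ωB97M-V/def2-TZVP on geometries from B3LYP-D3(BJ)/def2-SVP in the gas phase wherever nothing else is named, with each barrier counted from the complex of the two partners. On that footing the calculation finds a barrier in electronic energy above the complex of the two partners at ωB97M-V/def2-TZVP//B3LYP-D3(BJ)/def2-SVP in the gas phase that comes to 10.1 kcal/mol.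

What does the vibrational ground state do to this figure? As for the zero-point term, going from electronic energy to electronic energy with zero-point energy at B3LYP-D3(BJ)/def2-SVP in the gas phase moves the barrier, counted from the complex of the two partners, by 0.3 kcal/mol, which counts as about the same. The corrected figure is a barrier in electronic energy with zero-point energy above the complex of the two partners at ωB97M-V/def2-TZVP//B3LYP-D3(BJ)/def2-SVP in the gas phase that comes to 10.4 kcal/mol.

And the thermal terms? The computed result is a barrier in enthalpy above the complex of the two partners at ωB97M-V/def2-TZVP//B3LYP-D3(BJ)/def2-SVP in the gas phase that comes to 9.4 kcal/mol.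

What about free energy? The free energy of activation is the free energy of the saddle point minus the free energy of the chosen starting point. The harmonic treatment yields a barrier in free energy (harmonic, 1 atm) above the complex of the two partners at ωB97M-V/def2-TZVP//B3LYP-D3(BJ)/def2-SVP in the gas phase that comes to 12.6 kcal/mol. For this step, going from electronic energy to free energy (harmonic, 1 atm) at B3LYP-D3(BJ)/def2-SVP in the gas phase raises the barrier, counted from the complex of the two partners, by 2.5 kcal/mol.

How are the soft vibrations handled? With the other treatment of them one obtains a barrier in free energy (low modes after Grimme, 1 atm) above the complex of the two partners at ωB97M-V/def2-TZVP//B3LYP-D3(BJ)/def2-SVP in the gas phase that comes to 11.6 kcal/mol.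

What do other levels make of the same geometries? Side by side, the barrier in electronic energy above the complex of the two partners in the gas phase, always with the saddle point and the minima on both sides as optimised at B3LYP-D3(BJ)/def2-SVP, comes to 10.2 kcal/mol at B3LYP-D3(BJ)/def2-SVP, 10.9 kcal/mol at B3LYP/6-31G(d), 10.9 kcal/mol at B3LYP-D3(BJ)/def2-TZVP, 11.4 kcal/mol at ωB97X-D/def2-SVP and 10.1 kcal/mol at ωB97M-V/def2-TZVP. Against the level of the geometry itself, set against B3LYP-D3(BJ)/def2-SVP, ωB97X-D/def2-SVP//B3LYP-D3(BJ)/def2-SVP raises the barrier, counted from the complex of the two partners, by 1.2 kcal/mol, both in electronic energy in the gas phase. For the same functional in another basis, set against B3LYP-D3(BJ)/def2-SVP, B3LYP-D3(BJ)/def2-TZVP//B3LYP-D3(BJ)/def2-SVP moves the barrier, counted from the complex of the two partners, by 0.7 kcal/mol, which counts as about the same, both in electronic energy in the gas phase.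

Which figure goes with the other standard state? There the computation arrives at a barrier in free energy (harmonic, 1 M) above the complex of the two partners at ωB97M-V/def2-TZVP//B3LYP-D3(BJ)/def2-SVP in the gas phase that comes to 12.6 kcal/mol.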